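What changes in this molecule when it reacts, and how high is the barrier of the step?

The groups on and next to the reacting atoms can be read off the reaction as drawn, `CC1(CC#N)C[C:1](=[O+:9][O-:7])C1>>CC1(CC#N)C[C:1]2(C1)[O:9][O:7]2`. The step drawn here, read from left to right, is a closure of a carbonyl oxide to a dioxirane.

C1 is a member of a four-membered carbon ring, and its two ring neighbours are both methylene groups. The fourth ring carbon, bonded to both of those methylene groups, bears a methyl group and a cyanomethyl group. C1 itself carries no hydrogen. Beyond its two ring bonds, it has a double bond to O9, which bears the formal positive charge. O9 is singly bonded to the terminal O7, which bears the formal negative charge.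

In the step, C1-O7 forms, a new bond from the carbon to the terminal oxygen, and C1-O9 drops to a single bond. The product, `CC1(CC#N)C[C:1]2(C1)[O:9][O:7]2`, has a new three-membered ring of C1, O9 and O7, joined in spiro fashion to the four-membered ring at C1, which now bears two oxygens. It has no formal charges.

Counted from the reactant at its lowest located minimum: electronic energies, gas phase, geometries from B3LYP-D3(BJ)/def2-SVP throughout. At M06-2X/def2-TZVP this step's barrier is 19.6 kcal/mol, at ωB97M-V/def2-TZVP 17.0 kcal/mol: a move by -2.6 kcal/mol. In its class the 32 steps computed alike have a median move of -2.5 kcal/mol; eight of ten are found in the span from -2.8 kcal/mol to -2.3 kcal/mol: this step lies inside that span. For a next step of this class computed alike, add the class's median to its barrier at M06-2X/def2-TZVP and allow 0.3 kcal/mol either way for the barrier at ωB97M-V/def2-TZVP: eight of ten or more of the counted steps lay inside. Left as they are, this step's two barriers are 2.6 kcal/mol apart; the class's median added gives a sum of 17.1 kcal/mol, 0.1 kcal/mol away: within the allowance. None of the 32 steps counted is this step.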